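What can be read off the drawings before any number is asked for? The furan `Br[c:2]1[cH:6][cH:8][cH:3]o1` carries bromine on C2, next to the ring oxygen, while C3, C8 and C6 bear only hydrogen. The alkene `O=C/[CH:5]=[CH:1]/Cl` has the aldehyde group on C5 and chlorine on C1. In the product `O=C[C@@H:5]1[C@@H:1](Cl)[C@@H:3]2[CH:8]=[CH:6][C@@:2]1(Br)O2` two new bonds appear: C2-C5 forms and C3-C1 forms. C6-C8 rises to a double bond, C5-C1 drops to a single bond, and the oxygen becomes a bridge over the new ring. The reacting atoms form a ring of six atoms at the saddle point, in the endo shape, with the aldehyde's carbonyl group s-cis to the reacting double bond beside it.

How high should the climb be? The forecaster reasoned that the aldehyde group pulls electron density out of the alkene and lets the reaction go. It thought that chlorine gives some density back. The forecaster argued that bromine, aldehyde and chlorine on neighbouring atoms would push the barrier up, and that the endo shape, with the carbonyl group s-cis, would help by a smaller amount. The forecaster expected the furan to be a reluctant partner, since it would give up the stabilisation of its ring. For the reaction energy it expected two new single bonds to outweigh that cost and the net loss of two double bonds.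

A barrier means nothing until its convention is fixed: barriers are counted from the separated molecules; unless something else is named they are given in electronic energy, in the gas phase, at ωB97M-V/def2-TZVP//B3LYP-D3(BJ)/def2-SVP. For this saddle point the calculation finds a barrier in electronic energy above the separated molecules at ωB97M-V/def2-TZVP//B3LYP-D3(BJ)/def2-SVP in the gas phase that comes to 19.6 kcal/mol. On that height, the blind forecast of 21.0 kcal/mol for the barrier in electronic energy above the separated molecules at ωB97M-V/def2-TZVP//B3LYP-D3(BJ)/def2-SVP in the gas phase was 1.4 kcal/mol too high, which counts as a hit. The two sides of the reaction are separated by a reaction energy of -14.9 kcal/mol in electronic energy between the separate, relaxed molecules of the two sides at ωB97M-V/def2-TZVP//B3LYP-D3(BJ)/def2-SVP in the gas phase. The blind forecast of -13.0 kcal/mol for the reaction energy in electronic energy between the separate, relaxed molecules of the two sides at ωB97M-V/def2-TZVP//B3LYP-D3(BJ)/def2-SVP in the gas phase was 1.9 kcal/mol too high, which counts as a hit.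

Which other numbers can the same saddle point carry? With the vibrations' lowest level counted in, going from electronic energy to electronic energy with zero-point energy at B3LYP-D3(BJ)/def2-SVP in the gas phase raises the barrier, counted from the separated molecules, by 1.2 kcal/mol. The enthalpy of activation is the difference in heat content between the saddle point and the starting molecules, thermal energy included. Here going from electronic energy to enthalpy at B3LYP-D3(BJ)/def2-SVP in the gas phase moves the barrier, counted from the separated molecules, by 0.5 kcal/mol, which counts as about the same. Next in line, going from electronic energy to free energy (harmonic, 1 atm) at B3LYP-D3(BJ)/def2-SVP in the gas phase raises the barrier, counted from the separated molecules, by 14.3 kcal/mol. What does the standard state do? The optimised structures yield a barrier in free energy (harmonic, 1 M) above the separated molecules at ωB97M-V/def2-TZVP//B3LYP-D3(BJ)/def2-SVP in the gas phase that comes to 32.0 kcal/mol. How are the soft vibrations treated? With them handled the other way, the computed result is a barrier in free energy (low modes after Grimme, 1 atm) above the separated molecules at ωB97M-V/def2-TZVP//B3LYP-D3(BJ)/def2-SVP in the gas phase that comes to 34.6 kcal/mol.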